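`C[S@@:7](=[O:2])[C:4](C)(CCC=O)[CH3:6]`

Look at the drawing before anything else. Sulfur S7 carries a methyl group and the double-bonded oxygen O2, and it is bonded to C4. C4 has no hydrogen: it bears a methyl group, a chain that ends in an aldehyde, and C6, a further methyl carbon that holds H6. The reaction as drawn is `C[S@@:7](=[O:2])[C:4](C)(CCC=O)[CH3:6]>>C[S:7][OH:2].C[C:4](CCC=O)=[CH2:6]`.

As drawn, from left to right, this step is a sulfoxide syn elimination.

Reading the two sides, H6-O2 forms, H6-C6 and C4-S7 break, and C6-C4 rises to a double bond. The sulfur leaves with O2 and H6 as one small molecule, and the aldehyde chain stays on the alkene.

From the structures, the forecaster reasoned that all these changes would run through one cyclic transition state. It reasoned that the oxygen would have to bend across to H6. It thought that a carbon-hydrogen bond would be partly broken at the top of the climb, and that this should take real thermal energy. The forecaster expected the fully substituted C4 to lose sulfur more readily, which should lower the barrier. The forecaster judged that a terminal double bond made from a methyl group would get no help from conjugation.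

On the reaction energy, the forecaster reasoned that the step should be uphill in electronic energy. It argued that a carbon-sulfur bond and a carbon-hydrogen bond would give way to a carbon-carbon pi bond and an oxygen-hydrogen bond. It expected the sulfur-oxygen bond to weaken to a single bond. It thought that relief at the substituted C4 would trim this penalty.

For what follows, energies are given in electronic energy at ωB97M-V/def2-TZVP//B3LYP-D3(BJ)/def2-SVP in the gas phase and a barrier is counted from the reactant at its lowest located minimum, unless something else is named. The calculation gives a barrier of 35.9 kcal/mol at ωB97M-V/def2-TZVP//B3LYP-D3(BJ)/def2-SVP in the gas phase, in electronic energy, above the reactant at its lowest located minimum. The blind forecast of 28.0 kcal/mol for the barrier in electronic energy above the reactant at its lowest located minimum at ωB97M-V/def2-TZVP//B3LYP-D3(BJ)/def2-SVP in the gas phase was 7.9 kcal/mol too low.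

A chemist rarely works with bare electronic energy, so it pays to walk through the other kinds. Next on the ladder comes a barrier of 32.0 kcal/mol at ωB97M-V/def2-TZVP//B3LYP-D3(BJ)/def2-SVP in the gas phase, in electronic energy with zero-point energy, above the reactant at its lowest located minimum. Then stands a barrier of 32.1 kcal/mol at ωB97M-V/def2-TZVP//B3LYP-D3(BJ)/def2-SVP in the gas phase, in enthalpy, above the reactant at its lowest located minimum. The free-energy rungs open with a barrier of 31.0 kcal/mol at ωB97M-V/def2-TZVP//B3LYP-D3(BJ)/def2-SVP in the gas phase, in free energy (harmonic, 1 atm), above the reactant at its lowest located minimum. A separate treatment of the low modes brings a barrier of 31.6 kcal/mol at ωB97M-V/def2-TZVP//B3LYP-D3(BJ)/def2-SVP in the gas phase, in free energy (low modes after Grimme, 1 atm), above the reactant at its lowest located minimum. The standard state of a free energy for a dissolved species is the fixed concentration at which that species is taken to stand. Changing to that footing gives a barrier of 31.0 kcal/mol at ωB97M-V/def2-TZVP//B3LYP-D3(BJ)/def2-SVP in the gas phase, in free energy (harmonic, 1 M), above the reactant at its lowest located minimum, and beside it stands a barrier of 31.6 kcal/mol at ωB97M-V/def2-TZVP//B3LYP-D3(BJ)/def2-SVP in the gas phase, in free energy (low modes after Grimme, 1 M), above the reactant at its lowest located minimum.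

Where the count starts is a question of its own. Starting at the path's own first point yields a barrier of 34.2 kcal/mol at ωB97M-V/def2-TZVP//B3LYP-D3(BJ)/def2-SVP in the gas phase, in electronic energy, above the minimum at the reactant end of the path.

Now to where the step leads. The path ends with a reaction energy of 11.1 kcal/mol at ωB97M-V/def2-TZVP//B3LYP-D3(BJ)/def2-SVP in the gas phase, in electronic energy, between the minima at the two ends of the path. It also shows a reaction energy of 2.7 kcal/mol at B3LYP-D3(BJ)/def2-SVP in the gas phase, in electronic energy, between the minima at the two ends of the path. The step costs a reaction energy of 18.5 kcal/mol at ωB97M-V/def2-TZVP//B3LYP-D3(BJ)/def2-SVP in the gas phase, in electronic energy, between the separate, relaxed molecules of the two sides. The blind forecast of 12.0 kcal/mol for the reaction energy in electronic energy between the separate, relaxed molecules of the two sides at ωB97M-V/def2-TZVP//B3LYP-D3(BJ)/def2-SVP in the gas phase was 6.5 kcal/mol too low.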